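Bonds to make and break in `COC(=O)C[C:8]#[N+:1][N-:2][C:7](C)=[CH2:6]>>COC(=O)C[C:8]1=[N:1][N:2]=[C:7](C)[CH2:6]1`: C8-C6 is the one new bond, and no bond is gone outright. As drawn, from left to right, this step is a 1,5-electrocyclisation of an N-vinyl nitrile imine. Left side: an open chain, and the drawing needs care. C8 and N1 share a triple bond; N1 carries the formal plus charge and N2 the formal minus charge. N2 is bonded to C7, which holds a methyl group and a double bond to C6. C6 is a terminal methylene carbon with two hydrogens. The other reacting carbon, C8, carries a methylene group linked to the carbonyl carbon of a methyl ester. The two reacting carbons stand at opposite ends of the five-atom chain C8, N1, N2, C7, C6. Right side: a neutral five-membered ring, closed by C8-C6, with no formal charges left. C8-N1 drops to a double bond. N2-C7 rises to a double bond. C7-C6 drops to a single bond. The ring has two carbon-nitrogen double bonds, one on each side of the nitrogen pair, and C6 is its one saturated atom, a methylene group between C7 and C8. All energies are electronic energies in the gas phase; each reaction energy is taken between the reactant and the product, each at its lowest located minimum; the two levels differ in how the energy is computed, not in the structures: the geometries are those of B3LYP-D3(BJ)/def2-SVP. This step's reaction energy is -42.3 kcal/mol at B3LYP/def2-SVP and -42.4 kcal/mol at B3LYP-D3(BJ)/def2-SVP; that is a shift of -0.1 kcal/mol. In this class, with 133 steps counted, the same change of level shifts the reaction energy by -1.5 kcal/mol in the median, by -2.1 kcal/mol to -0.7 kcal/mol in eight of ten; this step, one of those counted, lies over that span. Given a further step of the class, the reaction energy at B3LYP-D3(BJ)/def2-SVP is estimated as the one at B3LYP/def2-SVP less 1.5 kcal/mol, usually to within 0.8 kcal/mol, that span's farthest reach from its median; it is the shift's spread that the margin measures: how near either level comes to the true value is another matter. Applied to this step, the rule turns -42.3 kcal/mol into -43.8 kcal/mol (less 1.5 kcal/mol), against -42.4 kcal/mol at B3LYP-D3(BJ)/def2-SVP, a gap of 1.4 kcal/mol, outside the margin.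

How often such an estimate holds was counted on some computed cases of the class; for further cases it may hold less often.

With the geometries unchanged, a better level, ωB97M-V/def2-TZVP, gives this step a reaction energy of -54.4 kcal/mol.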